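`[H]/N=[C:4](/[NH:3][CH3:6])[N:1](C)O`

Three nitrogens sit on C4 in the drawing: the imine nitrogen with its one hydrogen, N3 with a hydrogen and the methyl carbon C6, and N1 with a methyl group and a hydroxyl group. The reaction as drawn is `[H]/N=[C:4](/[NH:3][CH3:6])[N:1](C)O>>C[N:1](O)[CH3:6].N=[C:4]=[NH:3]`. A carbon-nitrogen bond forms, two carbon-nitrogen bonds break and a carbon-nitrogen single bond becomes a double bond: this pattern the step shares with the other members of its class, steps that start from one molecule, all from a public data set, all recomputed at one level. The sorting looks at the changing bonds and at which of them share an atom, at nothing beyond in the molecule; the members hold up to 10 non-hydrogen atoms.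

The reactant is a guanidine, with C4 double-bonded to the imine nitrogen and single-bonded to N3 and N1. C6 carries three hydrogens, and the one oxygen of the molecule stands on N1, in a hydroxyl group bonded directly to that nitrogen. The methyl group changes nitrogen: C6-N3 breaks and the new bond C6-N1 forms. N1-C4 breaks as well, and this parts the reactant into two molecules. N3-C4 rises to a double bond. At the saddle point the reacting atoms C6, N3, C4 and N1 form a ring of four atoms. One product is `C[N:1]([CH3:6])O`, a hydroxylamine in which N1 now bears two methyl groups and the hydroxyl group, C6 being the new methyl carbon on it. The other product is `N=[C:4]=[NH:3]`, the parent carbodiimide, in which C4 now bears two double bonds to nitrogen and N3 bears a single hydrogen.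

In this class one molecule passes through the saddle point; level, geometries and harmonic frequencies: B3LYP-D3(BJ)/def2-SVP; an ideal gas, 298.15 K, 1 atm; barriers count from the minimum at the reactant end of the path. Three terms lead from the electronic barrier to the free energy of activation: zero-point energy, thermal enthalpy, and minus the temperature times the entropy, each as a change. This step's barrier: 82.8 kcal/mol in electronic energy, 79.6 kcal/mol in free energy; the correction is -3.2 kcal/mol. Counted over 156 of the class's steps, the correction has a median of -1.9 kcal/mol; the middle four fifths reach from -3.6 kcal/mol to -0.6 kcal/mol; the step told here lies inside that range. To estimate a further step of this class, take 1.9 kcal/mol off its electronic barrier and expect to be within 1.7 kcal/mol, as for at least four in five counted steps. Checked on this step itself: 80.9 kcal/mol from the rule, 79.6 kcal/mol from the calculation, a distance of 1.3 kcal/mol, inside the margin.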